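Bonds to make and break, by atom label, straight off the drawing: `COC(=O)[C:9](C#N)=[N+:1]=[N-:4].NC(=O)[CH:7]=[CH2:2]>>COC(=O)[C@:9]1(C#N)[N:1]=[N:4][CH2:2][C@H:7]1C(N)=O`. The step drawn here, read from left to right, is a 1,3-dipolar cycloaddition of a diazo compound to an alkene. C9-C7 and N4-C2 are the two new bonds on the product side. C9-N1 drops to a single bond, and C7-C2 drops to a single bond. No pair of atoms bonded on the left comes apart. The left side holds two molecules. One is the diazo compound: C9 carries a methyl ester group and a cyano group and is double-bonded to N1, which is double-bonded in turn to the terminal N4, with a formal plus charge on N1 and a formal minus charge on N4. The other is acrylamide: C7 carries the amide group and one hydrogen and is double-bonded to C2, a methylene end. The right side is one neutral molecule with a ring of five atoms, running C9, N1, N4, C2, C7 and back to C9. Inside that ring, N1 and N4 are joined by a double bond and neither carries a formal charge. C9 and C7 are both drawn as stereocentres, with the configuration of each specified in the product.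

The comparison is of electronic energies in the gas phase; a reaction energy is the difference between the separate, relaxed molecules of the two sides; one set of geometries, optimised at B3LYP-D3(BJ)/def2-SVP, serves both levels. For this step the calculation gives a reaction energy of -24.7 kcal/mol at B3LYP-D3(BJ)/def2-SVP and of -19.1 kcal/mol at B3LYP-D3(BJ)/def2-TZVP, a shift of +5.6 kcal/mol. Within the class, over 719 counted steps, the shift has a median of +4.7 kcal/mol, eight of ten from +3.8 kcal/mol to +6.3 kcal/mol; this step is among those counted and lies inside that span. On a further step of the class, the class's rule gives that step's reaction energy at B3LYP-D3(BJ)/def2-TZVP as the one at B3LYP-D3(BJ)/def2-SVP plus 4.7 kcal/mol, allowing 1.6 kcal/mol (how far that span reaches from its median); it is the shift's spread that the margin measures: how near either level comes to the true value is another matter. This step by the rule: -24.7 kcal/mol plus 4.7 kcal/mol comes to -20.0 kcal/mol, against -19.1 kcal/mol at B3LYP-D3(BJ)/def2-TZVP, 0.9 kcal/mol away, inside the margin. On the same geometries the more reliable ωB97M-V/def2-TZVP gives this step a reaction energy of -29.4 kcal/mol.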